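`COC(=O)C[N+:9]([B-:6](F)(F)[CH2:7][CH:1]=[CH2:5])=[CH2:8]>>COC(=O)C[N:9]([B:6](F)F)[CH2:8][CH2:5][CH:1]=[CH2:7]`

`CC(C)(C)[N+:9]([B-:6](F)(F)[CH2:7][CH:1]=[CH2:5])=[CH2:8]>>CC(C)(C)[N:9]([B:6](F)F)[CH2:8][CH2:5][CH:1]=[CH2:7]`

As drawn, from left to right, either reaction is a transfer of the allyl group from boron to the imine carbon within the adduct of an allylborane with an imine, over a ring of six, giving an aminoborane.

The single change between the two structures is the group on N9: a (methoxycarbonyl)methyl group in the (methoxycarbonyl)methyl member, a tert-butyl group in the tert-butyl member. In the (methoxycarbonyl)methyl member a methylene carbon ties N9 to a methyl ester; in the tert-butyl member N9 is bonded to a carbon carrying three methyl groups. The rest of each reactant is drawn alike. N9 has a formal positive charge, a double bond to C8, which is a methylene end, and a single bond to B6. B6 has a formal negative charge and holds two fluorines and the allyl group. That allyl group runs from C7 on boron through C1 to C5, with its double bond between C1 and C5. In both members C5-C8 forms and C7-B6 breaks. In the same step C1-C7 rises to a double bond, C5-C1 drops to a single bond, and N9-C8 drops to a single bond. N9 keeps its three neighbours, the varied group among them, and the varied group sits on this atom, directly next to C8 and B6. Each product is a neutral aminoborane: N9 holds the varied group, B6 with its two fluorines, and C8, which starts a chain of four carbons, C8, C5, C1 and C7, ending in a double bond.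

The zero of both barriers is the reactant at its lowest located minimum; no lower barrier is named where the two lie within 1.0 kcal/mol; the level and the medium stay the same throughout: B3LYP-D3(BJ)/def2-SVP, in the gas phase; both kinds of energy are computed on one set of geometries, optimised at B3LYP-D3(BJ)/def2-SVP, with the harmonic frequencies from there; for the free energies every molecule counts as an ideal gas at 1 atm and 298.15 K.

The barriers in electronic energy are 4.4 kcal/mol for the (methoxycarbonyl)methyl member and 8.3 kcal/mol for the tert-butyl member; the gap is 3.9 kcal/mol, and the lower barrier is the (methoxycarbonyl)methyl member's.

For the (methoxycarbonyl)methyl member the barrier in free energy is 6.0 kcal/mol, for the tert-butyl member it is 10.3 kcal/mol; the gap is 4.3 kcal/mol, and the lower barrier is the (methoxycarbonyl)methyl member's.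

From electronic energy to free energy the (methoxycarbonyl)methyl member's barrier moves by +1.6 kcal/mol and the tert-butyl member's by +2.0 kcal/mol; taken as the tert-butyl member's barrier less the (methoxycarbonyl)methyl member's, the gap is +3.9 kcal/mol in electronic energy and +4.3 kcal/mol in free energy, a move of 0.4 kcal/mol.

Across 182 counted pairs of 134 reactions in this class, the median size of a barrier's move is 1.6 kcal/mol, that of a gap's move 0.3 kcal/mol; 0.6 kcal/mol or less is the move of eight gaps in ten; of the 117 pairs whose gap is called in electronic energy, the order in free energy is the same in 106, the reverse in none and too close to call in 11; the class's count takes in this pair too.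

When a further pair of the class is taken up, the gap in free energy is usually found within 0.6 kcal/mol of the gap in electronic energy; a barrier by itself moves by 1.6 kcal/mol in the median, at least twice as far as a gap (0.3 kcal/mol); what is counted is what the change of the kind of energy does to a pair's gap, not the error of the harmonic treatment.

Worked on this pair: a move of 0.4 kcal/mol, within the allowance of 0.6 kcal/mol; the order of the two holds, with the (methoxycarbonyl)methyl member the lower in electronic energy as in free energy.

How often such an estimate holds was counted on some computed cases of the class; for further cases it may hold less often.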